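Given `N[C:9](O)=[CH2:2].C[NH:1][CH2:6]C>>C/[N:1]=[CH:6]/C.N[CH:9](O)[CH3:2]`, the forecaster pictured two hydrogens crossing from one molecule to the other in a single event. Partner A is `C[CH2:6][NH:1]C`, which bears N1, C6, H6 and H1, and partner B is `[CH2:2]=[C:9](N)O`, which bears C2 and C9. The drawing fixes the bookkeeping: H1-N1 and H6-C6 break, C2-H1 and C9-H6 form, C6-N1 rises to a double bond and C9-C2 drops to a single bond. At the transition state the reacting atoms form a ring of six.

The forecaster reasoned that C2 should take H1 from N1 as a proton, pushed by the amino and hydroxyl groups on C9. It reasoned that C9 would pick up positive character as H1 moved and would accept H6 from C6 as a hydride. The forecaster thought that the lone pair on N1 should help H6 on its way. It argued that a proton going one way and a hydride the other should ease the barrier. It expected a cost all the same, because two strong bonds would have to break and two heavy-atom frameworks would have to line up. The forecaster assumed that H1-N1 would be stretched only moderately at the transition state and that C2-H1 would still be long. The forecaster concluded that the transition state should be central, with the partial bonds midway between made and broken and the energetics carrying no strong bias.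

Turning to the calculation, unless something else is named, an energy here is an electronic energy at M06-2X/def2-TZVP on geometries from B3LYP-D3(BJ)/def2-SVP in the gas phase, and a barrier is counted from the separated molecules. For the balance of the whole swap, the calculation has a reaction energy of -3.6 kcal/mol in electronic energy between the separate, relaxed molecules of the two sides at M06-2X/def2-TZVP//B3LYP-D3(BJ)/def2-SVP in the gas phase.

Next, the cost of bending the two molecules into place. The electronic distortion energy of partner A at B3LYP-D3(BJ)/def2-SVP in the gas phase, 72.8 kcal/mol, is larger than that of partner B, 20.6 kcal/mol. The 72.8 kcal/mol of electronic energy to distort partner A, the 20.6 kcal/mol of electronic energy to distort partner B and the electronic interaction energy of -54.8 kcal/mol between them add up to the barrier of 38.6 kcal/mol in electronic energy above the separated molecules at B3LYP-D3(BJ)/def2-SVP in the gas phase.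

Now the height of the climb itself. On the geometries optimised at B3LYP-D3(BJ)/def2-SVP, the saddle point's and those of the minima on both sides, the barrier in electronic energy above the separated molecules in the gas phase comes to 38.6 kcal/mol at B3LYP-D3(BJ)/def2-SVP, 50.1 kcal/mol at ωB97M-V/def2-TZVP and 50.1 kcal/mol at M06-2X/def2-TZVP. The blind forecast of 32.0 kcal/mol for the barrier in electronic energy above the separated molecules at M06-2X/def2-TZVP//B3LYP-D3(BJ)/def2-SVP in the gas phase was 18.1 kcal/mol too low.

On to the geometry. The saddle point for this step has a single imaginary frequency of 825i cm-1, and the path has a single stage. Take H1, travelling from N1 to C2. The optimised structure has C2-H1 at 1.21 Å at the transition state, set against C2-H1 at 1.10 Å at the product end of the path. The blind forecast of 1.45 Å for C2-H1 at the transition state was 0.24 Å too long.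

On the nitrogen side, that structure shows H1-N1 at 1.58 Å, beside H1-N1 at 1.02 Å at the reactant end of the path. The blind forecast of 1.25 Å for H1-N1 at the transition state was 0.33 Å too short.

The other hydrogen, H6, travels from C6 to C9 in the same step. Its two contacts in the computed structure are H6-C6 at 1.23 Å and C9-H6 at 1.61 Å.

How far has each bond come? The bond orders are of Wiberg's kind, in the IAO basis and the charges are IAO charges, at B3LYP-D3(BJ)/def2-SVP. For the bonds around H1, C2-H1 has made 71% of its change in bond order at the transition state, and H1-N1 has made 73% of its change in bond order. For the bonds around H6, C9-H6 has made 29% of its change in bond order, and H6-C6 has made 30% of its change in bond order. The four forming and breaking bonds have made 51% of their change in bond order on average. The blind forecast that the transition state would be central holds: this is a central transition state.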